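How far along its path does the saddle point of this step lie, and does that go with the others of its class?

Let us start at the reactant end of the path, where no bond has begun to change, and write the whole step down: `CC(C)(C)O/[CH:5]=[CH:8]/[O:9][CH2:3][C:2]#[CH:7]>>CC(C)(C)O[C@H:5]([CH:7]=[C:2]=[CH2:3])[CH:8]=[O:9]`.

The step drawn here, read from left to right, is a propargyl Claisen-type [3,3]-sigmatropic rearrangement to an allene.

Read the left side atom by atom. C5 and C8 are joined by a carbon-carbon double bond, and each of them carries one hydrogen. C5 also bears a tert-butoxy group, attached through that group's oxygen. C8 bears O9, the oxygen that links this alkene to the methylene carbon C3. From C3 the chain runs on to C2, and C2 is joined by a triple bond to C7, the alkyne end, which carries one hydrogen. So six atoms make up a chain, in the order C5, C8, O9, C3, C2, C7, with C5 at one end and C7 at the other. The alkene thus has an oxygen on each of its carbons, while C3, C2 and C7 bear nothing beyond their hydrogens. The tert-butoxy group stays on C5 from one side of the arrow to the other, with its three methyl groups as drawn.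

Now go across the arrow. C5-C7 forms, joining the two ends of the chain. O9-C3 breaks, in the middle of the chain. One bond forms and one breaks, and the other four bonds of the chain change their order. C8-O9 rises to a double bond and C5-C8 drops to a single bond. C3-C2 rises to a double bond and C2-C7 drops to a double bond. At the saddle point the reacting atoms form a ring of six atoms.

On the right, C8 and O9 make up an aldehyde group, with the hydrogen still on C8. C7, C2 and C3 make up the allene: C7 has one hydrogen, C2 has none, and C3 is a methylene end. C5 now holds four different groups, namely the tert-butoxy group, its hydrogen, the aldehyde carbon C8 and the allene carbon C7, and it is drawn as a stereocentre.

A bond's progress is the share made of its change in Wiberg bond order from end to end of the path; the energies, electronic, in the gas phase, at B3LYP-D3(BJ)/def2-SVP, count from the minimum at the reactant end of the path.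

This step's barrier is 23.1 kcal/mol and its reaction energy -24.0 kcal/mol.

The saddle point in numbers: C5-C7 2.29 Å (bond order 0.27) and O9-C3 1.85 Å (bond order 0.49).

The 190 steps of its class, computed alike, have a median of 38% for how far the two forming and breaking bonds have come at the saddle point, and eight of ten lie between 35% and 41%; here it is 39% on the mean: this step lies inside that span.

These steps split at their median reaction energy, -24.2 kcal/mol: the more downhill half has its saddle points at a median of 37%, the other half at 40%: in this class the bonds have come less far at the saddle points of the more downhill steps; this step is of the less downhill half.

Beside two other classes computed alike, from the most downhill on, each with its median reaction energy and the median of how far the bonds have come at its saddle points: an allylboration of an aldehyde, 88 steps: -35.9 kcal/mol, 38%; this step's class, 190 steps: -24.2 kcal/mol, 38%; a [2+2] cycloreversion of a beta-lactam to an alkene and an isocyanate, 36 steps: +13.8 kcal/mol, 66%.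

A next step of this step's class has 3 points to allow for around the class's median: eight of ten or more of its steps keep within that; less far the more downhill that next step is.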